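`O=[c:5]1[o:3][c:2](-c2ccccc2Cl)[n:8][s:1]1>>O=[C:5]=[O:3].Clc1ccccc1[C:2]#[N+:8][S-:1]`

`O=[c:5]1[o:3][c:2](-c2ccccn2)[n:8][s:1]1>>O=[C:5]=[O:3].c1ccc([C:2]#[N+:8][S-:1])nc1`

As drawn, from left to right, either reaction is a loss of carbon dioxide from a 1,3,4-oxathiazol-2-one to a nitrile sulfide.

The 2-chlorophenyl member and the 2-pyridyl member start from the same five-membered ring, and both end in carbon dioxide and a nitrile sulfide. Going round the ring one meets S1, C5, O3, C2 and N8, with N8 joined back to S1. C5 is the carbonyl carbon, with its second oxygen outside the ring; C2 carries the aryl group and is drawn with a double bond to N8. In both members two ring bonds break: C2-O3 and S1-C5. No new bond forms between atoms that were apart. O3 stays on C5, and C5 leaves with its two oxygens as carbon dioxide, where C5-O3 is drawn as a double bond. N8 stays on both C2 and S1, and that three-atom chain ends up in the nitrile sulfide, with C2-N8 drawn as a triple bond, a positive charge on N8 and a negative charge on S1. The one group that is changed sits on C2, an atom that loses a bond, and it stays there in the product. In the 2-chlorophenyl member it is a benzene ring with chlorine on the ring carbon next to the point of attachment. In the 2-pyridyl member it is a pyridine ring, with the ring nitrogen in that same place.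

The geometries come from the gas phase for both media; at 1.0 kcal/mol or less a gap counts as too close to call; a barrier means, for both members, the height above the reactant at its lowest located minimum; the barriers are given in electronic energy, all of them at B3LYP-D3(BJ)/def2-SVP. For the 2-chlorophenyl member the barrier in the gas phase is 31.0 kcal/mol, for the 2-pyridyl member it is 34.0 kcal/mol, a gap of 3.0 kcal/mol with the 2-chlorophenyl member as the lower. In a conductor-like polarizable continuum model of acetonitrile the barrier is 30.4 kcal/mol for the 2-chlorophenyl member and 34.1 kcal/mol for the 2-pyridyl member; the gap is 3.7 kcal/mol, and the lower barrier is the 2-chlorophenyl member's. The barriers move by -0.6 kcal/mol for the 2-chlorophenyl member and by +0.1 kcal/mol for the 2-pyridyl member between the gas phase and the conductor-like model of acetonitrile: the gap (the 2-pyridyl member's barrier less the 2-chlorophenyl member's) goes from +3.0 kcal/mol to +3.7 kcal/mol and so moves by 0.7 kcal/mol. Among 189 counted pairs that 157 reactions of the class form, the sizes of the moves have these medians: 1.1 kcal/mol for a barrier, 0.5 kcal/mol for a gap; for eight of ten gaps the move is 1.3 kcal/mol or less; the order that is called in the gas phase, in 73 pairs, stands in the conductor-like model of acetonitrile in 51, is turned round in none and is too close to call in 22; the count takes in this pair too. Turning to a further pair of the class, the gap in the conductor-like model of acetonitrile is estimated as the gap in the gas phase, plus or minus 1.3 kcal/mol in eight cases of ten; the barriers themselves move at least twice as far: 1.1 kcal/mol in the median against 0.5 kcal/mol; none of these numbers says how accurate the continuum model is. For this pair the gap's move is 0.7 kcal/mol: within the 1.3 kcal/mol that covers eight cases of ten; the 2-chlorophenyl member has the lower barrier in the gas phase and in the conductor-like model of acetonitrile alike: the order holds.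

How often such an estimate holds was counted on some computed cases of the class; for further cases it may hold less often.

The gas-phase barriers are better taken from ωB97M-V/def2-TZVP, which on the same geometries gives 38.3 kcal/mol for the 2-chlorophenyl member and 41.8 kcal/mol for the 2-pyridyl member.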